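Consider the groups on and next to the reacting atoms in `Cc1ccc([C:7](/[CH:8]=[C:4](/C)[O:6][CH:5]=O)=[O:1])cc1>>Cc1ccc(/[C:7](=[CH:8]/[C:4](C)=[O:6])[O:1][CH:5]=O)cc1`. On the left, a formyl group with its carbon C5 sits on O6. O6 is bonded to C4, which carries a methyl group and is double-bonded to C8. C8 is joined to C7, and C7 holds the carbonyl oxygen O1 and a methyl-substituted phenyl ring. On the right, the formyl group sits on O1, and C4 holds O6 as a carbonyl oxygen beside its methyl group.

As drawn, from left to right, this step is a 1,5-shift of an acyl group between the two oxygens of an enol ester of a 1,3-dicarbonyl compound.

The new bond is O1-C5, and O6-C5 is lost. In the drawing, C7-C8 and C4-O6 each rise to a double bond, while O1-C7 and C8-C4 each drop to a single bond. The saddle point and the minima on both sides were optimised at B3LYP-D3(BJ)/def2-SVP in gas phase, and every other level here is a single point on those structures. What does the barrier come to at each level? What is the reaction energy at each? How far do these numbers differ from level to level?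

Barriers are counted from the reactant at its lowest located minimum; unless something else is named they are given in electronic energy, in the gas phase, at B3LYP-D3(BJ)/def2-SVP. For the level of the optimisation, the calculation arrives at a barrier of 10.1 kcal/mol in electronic energy above the reactant at its lowest located minimum at B3LYP-D3(BJ)/def2-SVP in the gas phase. Keeping the basis set of the optimisation, a single point yields a barrier of 10.0 kcal/mol in electronic energy above the reactant at its lowest located minimum at B3LYP/def2-SVP//B3LYP-D3(BJ)/def2-SVP in the gas phase. The next single point supplies a barrier of 13.1 kcal/mol in electronic energy above the reactant at its lowest located minimum at M06-2X/6-311+G(d,p)//B3LYP-D3(BJ)/def2-SVP in the gas phase. Its neighbour on the same basis set supplies a barrier of 11.7 kcal/mol in electronic energy above the reactant at its lowest located minimum at ωB97X-D/6-311+G(d,p)//B3LYP-D3(BJ)/def2-SVP in the gas phase. Two single points on a further basis set remain, and the first of them comes to a barrier of 11.8 kcal/mol in electronic energy above the reactant at its lowest located minimum at ωB97X-D/def2-TZVP//B3LYP-D3(BJ)/def2-SVP in the gas phase. The second comes to a barrier of 8.3 kcal/mol in electronic energy above the reactant at its lowest located minimum at PBE0-D3(BJ)/def2-TZVP//B3LYP-D3(BJ)/def2-SVP in the gas phase.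

Now the two ends of the path, with the levels in the same order. The level of the optimisation has a reaction energy of 0.2 kcal/mol in electronic energy between the separate, relaxed molecules of the two sides at B3LYP-D3(BJ)/def2-SVP in the gas phase, and the single point beside it has a reaction energy of 0.7 kcal/mol in electronic energy between the separate, relaxed molecules of the two sides at B3LYP/def2-SVP//B3LYP-D3(BJ)/def2-SVP in the gas phase. Next stand a reaction energy of 0.4 kcal/mol in electronic energy between the separate, relaxed molecules of the two sides at M06-2X/6-311+G(d,p)//B3LYP-D3(BJ)/def2-SVP in the gas phase and a reaction energy of 0.6 kcal/mol in electronic energy between the separate, relaxed molecules of the two sides at ωB97X-D/6-311+G(d,p)//B3LYP-D3(BJ)/def2-SVP in the gas phase. The remaining pair is a reaction energy of 0.5 kcal/mol in electronic energy between the separate, relaxed molecules of the two sides at ωB97X-D/def2-TZVP//B3LYP-D3(BJ)/def2-SVP in the gas phase and a reaction energy of 0.0 kcal/mol in electronic energy between the separate, relaxed molecules of the two sides at PBE0-D3(BJ)/def2-TZVP//B3LYP-D3(BJ)/def2-SVP in the gas phase.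

How large is the gap between each single-point barrier and the barrier at the level of the optimisation, and of which sign? Beginning with the basis set of the optimisation, set against B3LYP-D3(BJ)/def2-SVP, B3LYP/def2-SVP//B3LYP-D3(BJ)/def2-SVP moves the barrier, counted from the reactant at its lowest located minimum, by 0.1 kcal/mol, which counts as about the same, both in electronic energy in the gas phase. For the next single point, set against B3LYP-D3(BJ)/def2-SVP, M06-2X/6-311+G(d,p)//B3LYP-D3(BJ)/def2-SVP raises the barrier, counted from the reactant at its lowest located minimum, by 3.0 kcal/mol, both in electronic energy in the gas phase. On that same basis set, set against B3LYP-D3(BJ)/def2-SVP, ωB97X-D/6-311+G(d,p)//B3LYP-D3(BJ)/def2-SVP raises the barrier, counted from the reactant at its lowest located minimum, by 1.6 kcal/mol, both in electronic energy in the gas phase. Turning to the further basis set, set against B3LYP-D3(BJ)/def2-SVP, ωB97X-D/def2-TZVP//B3LYP-D3(BJ)/def2-SVP raises the barrier, counted from the reactant at its lowest located minimum, by 1.7 kcal/mol, both in electronic energy in the gas phase. The remaining single point completes the series: set against B3LYP-D3(BJ)/def2-SVP, PBE0-D3(BJ)/def2-TZVP//B3LYP-D3(BJ)/def2-SVP lowers the barrier, counted from the reactant at its lowest located minimum, by 1.9 kcal/mol, both in electronic energy in the gas phase.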